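Here is the step, with the fluorouracil ketone and the iridium complex as its partners. `O=c1[nH]c(=O)n([C@@H]2CCC[C:5]2=[O:3])cc1F.[IrH+:6]<-1<-2<-3<-4<-5([N:4](S(=O)(=O)c6ccc(C)cc6)CC[NH2:1]5)<-[cH]5[cH-]1[cH]2[cH]3[cH]45>>O=c1[nH]c(=O)n([C@@H]2CCC[C@H:5]2[OH:3])cc1F.[Ir+:6]<-1<-2<-3<-45([NH:1]CC[N:4]5S(=O)(=O)c5ccc(cc5)C)<-[cH]5[cH-]4[cH]3[cH]2[cH]15`. Start at the fluorine on the uracil ring and walk round to the ring nitrogen that carries a cyclopentane ring. The next carbon of that ring is C5, which holds O3 as a ketone. Move on to the second molecule, where N1 holds H1, an ethane chain links N1 to N4, and both nitrogens sit on Ir6 together with H6. Both energies and geometries were obtained with OrbMol v2 (a neural network potential). At the start Ir6 carries cyclopentadienyl and a tosylated ethylenediamine. The charges drawn on the metal and on its ring cancel, and the complex is neutral. As drawn, C5-H6 and O3-H1 form, and Ir6-H6 and N1-H1 break. What happens here is the reduction of a carbonyl group by an iridium hydride and the amine bound beside it. At the start and at the end the two molecules lie together as a single complex.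

The forecaster was given the structures, the type of step, the method and a remark on the start, but no number. The forecaster took the metal for a strong, soft hydride donor, and judged that H6 would leave readily even with the ring and the sulfonylated N4 drawing electrons from Ir6, though it was mistaken about the cyclopentadienyl ring, which donates electrons to the metal. It reasoned that the metal and the sulfonyl group made the proton on N1 acidic enough to hydrogen-bond to O3 before the step began, and it pictured one concerted, uneven outer-sphere passage with H6 reaching C5 ahead of H1 reaching O3. It rated the strained ketone as decently electrophilic, helped by the withdrawing uracil nitrogen nearby, though that ring crowded one face. With a hydrogen-bonded encounter minimum as the start and little charge separation in the gas phase, it committed to a low barrier. It weighed the lost carbon-oxygen pi bond and the new carbon-hydrogen and oxygen-hydrogen bonds against a metal left as an electron-short amido species, partly repaid by donation from N1, and settled on a step slightly uphill. At the saddle it pictured Ir6-H6 stretched only modestly and H6 still far from C5.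

Now for what the calculation found. OrbMol v2 approximates ωB97M-V/def2-TZVPD; a small network taught at this level on similar steps corrected the electronic energies. Electronic energies include no zero-point energy, and a hydrogen moves in this step. The scale is gas-phase electronic energy, from the starting minimum. The step carries a barrier of 24.3 kcal/mol. The barrier counts from a single conformer and arrangement of the partners, and a lower one is not ruled out. For the barrier the guess came to 9.0 kcal/mol, 15.3 kcal/mol too low. Counted from the start, the final form is 5.3 kcal/mol higher. The profile also gives 19.0 kcal/mol for the reverse step. On the end minus the start the forecaster said 3.0 kcal/mol, which is 2.3 kcal/mol too low.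

How far had H6 travelled at the top? Ir6-H6 is 1.58 Å before the step and 1.94 Å in the transition state. For Ir6-H6 at the transition state the forecast stood at 1.74 Å, 0.20 Å too short. C5-H6 is 1.23 Å at the transition state and 1.10 Å after the step. The guess of 1.52 Å for C5-H6 at the saddle point proved 0.29 Å too long. The hydride still bridges metal and carbon at the transition state, nearer to carbon, while the proton is on the move. And where did H1 stand? N1-H1 is 1.02 Å before the step and 1.21 Å in the transition state. O3-H1 is 0.97 Å after the step. No length is given for O3-H1 in the transition state, where the method is less certain. What of the carbonyl and the nitrogens on the metal? O3-C5 is 1.32 Å in the transition state, against 1.21 Å before the step and 1.41 Å after the step. Ir6-N1 goes from 2.14 Å through 2.08 Å at the saddle point to 1.92 Å. Ir6-N4 reads 2.06 Å at the transition state, against 2.11 Å before the step and 2.04 Å after the step. The angles finish the picture of the passage. At the transition state the angle Ir6-H6-C5 comes to 142°. The angle N1-H1-O3 is 165° at the saddle. Only this step of the cycle was computed.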